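Look at the reaction as drawn, class: `C/[N:3]=[C:1](\C(F)F)[N-:9][N+:4]#[C:5]c1ccccc1>>C[n:3]1[c:1](C(F)F)[n:9][n:4][c:5]1-c1ccccc1`. N3 carries a methyl group, C1 carries the difluoromethyl group, and C5 carries the phenyl ring. Two nitrogens link C1 to C5: N9 has a formal negative charge and N4 a formal positive charge. The step drawn here, read from left to right, is a ring closure of an N-imidoyl nitrile imine to a 4H-1,2,4-triazole.

What has to change? One new bond, C5-N3, closes the ring, and nothing breaks as drawn. Count round the ring of the product and you reach five atoms. The drawing also moves the double bonds: C1-N3 drops to a single bond, N9-C1 rises to a double bond, and C5-N4 drops from a triple to a double bond.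

That leaves you with three questions. How far apart are the two closing atoms at the transition state? How much of the new bond exists there? And how high is the climb to reach it?

Start with the distance. In the calculation you find C5-N3 measuring 2.51 Å at the transition state and C5-N3 measuring 1.38 Å at the product end of the path.

Now turn to the bonding. By bond order is meant the Wiberg bond order in the IAO basis, by charge the IAO charge, at B3LYP-D3(BJ)/def2-SVP. The transition state shows C5-N3 with a bond order of 0.18 at the transition state. What about the bonds next to it? They stand at C1-N3 with a bond order of 1.72, N9-C1 with a bond order of 1.16 and C5-N4 with a bond order of 2.22. How far has the new bond come? C5-N3 has made 11% of its change in bond order. Where does that place the saddle point on the path? The transition state is early.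

Now for the height. The setting, unless another is named: free energy (low modes after Grimme, 1 atm), ωB97M-V/def2-TZVP//B3LYP-D3(BJ)/def2-SVP, the gas phase, with a barrier measured from the minimum at the reactant end of the path. For this step the calculation gives a 3.8 kcal/mol barrier at ωB97M-V/def2-TZVP//B3LYP-D3(BJ)/def2-SVP in the gas phase, in free energy (low modes after Grimme, 1 atm), above the minimum at the reactant end of the path. Does a change of medium move that barrier? At B3LYP-D3(BJ)/def2-SVP, in electronic energy, the SMD (solvation model based on density) continuum model of acetonitrile in place of the gas phase moves the barrier, counted from the reactant at its lowest located minimum, by 0.9 kcal/mol: the two values count as about the same. And where does the step end? The path ends with a -59.7 kcal/mol reaction energy at ωB97M-V/def2-TZVP//B3LYP-D3(BJ)/def2-SVP in the gas phase, in free energy (low modes after Grimme, 1 atm), between the minima at the two ends of the path.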